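`Fc1ccc([CH2:11]/[CH:2]=[CH:3]\[CH:1]=[CH:8]/[CH:5]=[CH2:9])cc1>>Fc1ccc(/[CH:11]=[CH:2]/[CH:3]=[CH:1]\[CH:8]=[CH:5]/[CH3:9])cc1`

`CC(C)(C)[CH2:11]/[CH:2]=[CH:3]\[CH:1]=[CH:8]/[CH:5]=[CH2:9]>>CC(C)(C)/[CH:11]=[CH:2]/[CH:3]=[CH:1]\[CH:8]=[CH:5]/[CH3:9]`

One class holds both reactions shown: taken from left to right as drawn, either one is a [1,7]-sigmatropic hydrogen shift.

The single change between the two structures is the group on C11: a 4-fluorophenyl ring in the 4-fluorophenyl member, a tert-butyl group in the tert-butyl member. On the left-hand side of each reaction stands an open chain of seven carbons, in the order C11, C2, C3, C1, C8, C5, C9. C11 is its saturated end, carrying H11 and the group; C9 is a methylene end, and three double bonds lie along the chain. On the right-hand side stands an isomer on the same seven carbons, with a methyl end at C9 and a double-bond carbon at C11. Reading across, H11-C9 is the new bond and H11-C11 is lost. C11-C2, C3-C1 and C8-C5 are double bonds on the right-hand side and single bonds on the left-hand side. C2-C3, C1-C8 and C5-C9 drop to single bonds. On each side the changed group stands directly on C11, an atom whose bonds change, at the opposite end of the chain from C9. In the 4-fluorophenyl member the fluorine is further off, on the ring carbon across from the one joined to C11.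

Reactants and products keep the structures optimised at B3LYP-D3(BJ)/def2-SVP, at whichever level their energy is computed; neither the kind of energy nor the medium changes: each number is an electronic reaction energy in the gas phase; reaction energies are ranked with their signs, the more negative being the lower, and not ranked at 1.0 kcal/mol or less apart; one definition serves both members: right-hand side less left-hand side, taken between the reactant and the product, each at its lowest located minimum.

The reaction energies at B3LYP/def2-SVP are -8.7 kcal/mol (the 4-fluorophenyl member) and -4.1 kcal/mol (the tert-butyl member): a difference of 4.6 kcal/mol, and the 4-fluorophenyl member lies lower.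

Taken at B3LYP-D3(BJ)/def2-SVP, the reaction energy is -7.8 kcal/mol in the 4-fluorophenyl member's case and -2.5 kcal/mol in the tert-butyl member's; the 4-fluorophenyl member's reaction energy is the lower of the two, by 5.3 kcal/mol.

Subtracting the 4-fluorophenyl member's reaction energy from the tert-butyl member's gives the energy of a formal exchange: the tert-butyl member's reaction forwards, the 4-fluorophenyl member's backwards.

The 4-fluorophenyl member's reaction energy shifts by +0.9 kcal/mol between B3LYP/def2-SVP and B3LYP-D3(BJ)/def2-SVP; the tert-butyl member's shifts by +1.6 kcal/mol; with its sign, the difference is +4.6 kcal/mol before and +5.3 kcal/mol after the change, 0.7 kcal/mol apart.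

Within the class (164 counted pairs from 66 reactions), 0.3 kcal/mol is the median size of a difference's change, 1.1 kcal/mol that of a reaction energy's shift; in eight pairs out of ten the change is 0.7 kcal/mol or less; 92 pairs can be ranked at B3LYP/def2-SVP, and at B3LYP-D3(BJ)/def2-SVP the ranking is unchanged in 82, reversed in none and lost, as too close, in 10; this pair was itself counted.

If the pair is a new one of this class, take the difference at B3LYP-D3(BJ)/def2-SVP to be its value at B3LYP/def2-SVP: within 0.7 kcal/mol of that value eight times out of ten; the ranking is kept in 82 of 92 ranked pairs; one reaction energy alone shifts by 1.1 kcal/mol in the median, at least double the 0.3 kcal/mol of a difference; the counts compare one setting with the other and give no verdict on either level.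

The rule, applied to this pair, misses by 0.7 kcal/mol, within the 0.7 kcal/mol allowed; and the 4-fluorophenyl member keeps the lower reaction energy from B3LYP/def2-SVP to B3LYP-D3(BJ)/def2-SVP.

How often such an estimate holds was counted on some computed cases of the class; for further cases it may hold less often.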